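`COC(=O)O[C:2](/[CH:3]=[CH:6]/COC[CH:8]=[CH2:4])=[CH2:1]`

The carbonate group sits on C2 through its oxygen, right next to the methylene end C1. C1 is doubly bonded to C2, and C3 is doubly bonded to C6. C3 and C6 carry one hydrogen each. C6 also bears a tether of methylene, ether oxygen and methylene, and this tether ends at C8. C8 is the inner carbon of a terminal alkene whose methylene end is C4. The reaction as drawn is `COC(=O)O[C:2](/[CH:3]=[CH:6]/COC[CH:8]=[CH2:4])=[CH2:1]>>COC(=O)O[C:2]1=[CH:3][C@@H:6]2COC[C@H:8]2[CH2:4][CH2:1]1`.

The step drawn here, read from left to right, is an intramolecular Diels-Alder reaction.

Two bonds form, C6-C8 and C1-C4, and none break. In the drawing, C3-C2 rises to a double bond, while C6-C3, C2-C1 and C8-C4 each drop to a single bond. The product as drawn holds a six-membered carbocycle fused to a five-membered ring that contains the ether oxygen.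

What should the structures lead one to expect? The forecaster reasoned that the carbonate oxygen would feed electron density into the diene. It thought that the unactivated alkene would keep the barrier up. It also reasoned that the tether and the moderately activated diene would bring the barrier back down. The forecaster argued that the short bridge would pull C6 and C8 close before C1 and C4 could approach, so it expected C6-C8 to change before C1-C4. The forecaster assumed that bonding to such an alkene would sit near the midpoint of the path, so it expected a central transition state. It reasoned that the conjugated diene would keep both termini coupled, and it expected no stabilised intermediate to halt the path. A single stage was therefore expected.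

Now the path itself. Here the level is B3LYP-D3(BJ)/def2-SVP in the gas phase, energies are told in electronic energy and a barrier is measured from the minimum at the reactant end of the path, save where something else is named. Bond orders are Wiberg bond orders in the IAO basis. Take C6-C8 and C1-C4. 25% of the way along the stretch of the path in which the bonds change, the electronic energy at B3LYP-D3(BJ)/def2-SVP in the gas phase lies 15.5 kcal/mol above the minimum at the reactant end of the path; C6-C8 measures 2.41 Å (bond order 0.13), C1-C4 measures 2.57 Å (0.13).

Where does the transition state lie? The transition state is reached at 47% of the stretch of the path in which the bonds change. The blind forecast that the transition state would be central does not hold: judged by how far the bond changes have come at the transition state, 35% on average (under 40% early, over 60% late), the transition state is early; the per cent of the stretch says where it lies on the way, which is another measure.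

How high is the barrier? The calculation gives a 23.5 kcal/mol barrier at ωB97M-V/def2-TZVP//B3LYP-D3(BJ)/def2-SVP in the gas phase, in electronic energy, above the minimum at the reactant end of the path. Beside it stands a 19.7 kcal/mol barrier at B3LYP-D3(BJ)/def2-SVP in the gas phase, in electronic energy, above the minimum at the reactant end of the path. The blind forecast of 23.0 kcal/mol for the barrier in electronic energy above the minimum at the reactant end of the path at B3LYP-D3(BJ)/def2-SVP in the gas phase came out 3.3 kcal/mol too high.

In what order do the two new bonds change? C1-C4 and C6-C8 are about equally far along at the transition state. C6-C8 has made half of its change by 56% of the stretch of the path in which the bonds change, and C1-C4 has made half of its change by 55% of that stretch. The blind forecast that C6-C8 would change before C1-C4 along the path stays open: the calculation does not settle it.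

How many stages does the path have? The forecast that the path would run in one stage holds: the path runs in one stage.

Once more take C6-C8 and C1-C4. 97% of the way along the stretch of the path in which the bonds change, the electronic energy at B3LYP-D3(BJ)/def2-SVP in the gas phase lies 19.8 kcal/mol below the minimum at the reactant end of the path; C6-C8 measures 1.64 Å (bond order 0.91), C1-C4 measures 1.71 Å (0.94).

From the point at 97% of that stretch the energy has 16.3 kcal/mol yet to fall to the minimum at the product end of the path. For the whole step, the calculation finds a -36.1 kcal/mol reaction energy at B3LYP-D3(BJ)/def2-SVP in the gas phase, in electronic energy, between the minima at the two ends of the path.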